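The drawing of this step shows which groups stand at the reacting atoms: `C[C:6](=[CH2:5])[N-:7][N+:9]#[C:8]c1ccccc1F>>C[C:6]1=[N:7][N:9]=[C:8](c2ccccc2F)[CH2:5]1`. On the left, C8 carries a phenyl ring with fluorine ortho to the point of attachment, and C8 is joined to N9 by a triple bond. N9, with a formal positive charge, is bonded to N7, which holds a formal negative charge. N7 is bonded to C6, and C6 bears a methyl group and a methylene end, C5, joined to it by a double bond. The two ends of this open chain are thus C8 and C5: one bears the fluorinated ring, the other two hydrogens.

Reading across to the right, C8-C5 forms. N7-C6 rises to a double bond and C6-C5 drops to a single bond, while C8-N9, triple on the left, stands double on the right. The product as drawn holds a five-membered ring with two adjacent nitrogens, and the formal charges of the left-hand side are gone. The step drawn here, read from left to right, is a 1,5-electrocyclisation of an N-vinyl nitrile imine.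

How high is the saddle point between these two structures? Is that height one number, or does it depend on the kind of energy in which it is quoted? And where does the step lead?

Throughout, energies are given in electronic energy at ωB97M-V/def2-TZVP//B3LYP-D3(BJ)/def2-SVP in the gas phase, unless something else is named, and a barrier is counted from the reactant at its lowest located minimum. The ring closure has a barrier in electronic energy above the reactant at its lowest located minimum at ωB97M-V/def2-TZVP//B3LYP-D3(BJ)/def2-SVP in the gas phase that comes to 14.5 kcal/mol. The other kinds of energy are taken in turn from this starting point.

Zero-point energy is the vibrational energy that a molecule retains even in its lowest vibrational state. With that term included, the step shows a barrier in electronic energy with zero-point energy above the reactant at its lowest located minimum at ωB97M-V/def2-TZVP//B3LYP-D3(BJ)/def2-SVP in the gas phase that comes to 13.7 kcal/mol. Going from electronic energy to electronic energy with zero-point energy at B3LYP-D3(BJ)/def2-SVP in the gas phase moves the barrier, counted from the reactant at its lowest located minimum, by 0.8 kcal/mol, which counts as about the same.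

What of the enthalpy? Here the step has a barrier in enthalpy above the reactant at its lowest located minimum at ωB97M-V/def2-TZVP//B3LYP-D3(BJ)/def2-SVP in the gas phase that comes to 13.1 kcal/mol. Going from electronic energy to enthalpy at B3LYP-D3(BJ)/def2-SVP in the gas phase lowers the barrier, counted from the reactant at its lowest located minimum, by 1.4 kcal/mol.

And the free energy in its harmonic form? The calculation gives a barrier in free energy (harmonic, 1 atm) above the reactant at its lowest located minimum at ωB97M-V/def2-TZVP//B3LYP-D3(BJ)/def2-SVP in the gas phase that comes to 14.5 kcal/mol. Going from electronic energy to free energy (harmonic, 1 atm) at B3LYP-D3(BJ)/def2-SVP in the gas phase moves the barrier, counted from the reactant at its lowest located minimum, by 0.0 kcal/mol, which counts as about the same. With the other standard state, the step has a barrier in free energy (harmonic, 1 M) above the reactant at its lowest located minimum at ωB97M-V/def2-TZVP//B3LYP-D3(BJ)/def2-SVP in the gas phase that comes to 14.5 kcal/mol.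

The treatment of low modes is the next thing to vary, and the step then has a barrier in free energy (low modes after Grimme, 1 atm) above the reactant at its lowest located minimum at ωB97M-V/def2-TZVP//B3LYP-D3(BJ)/def2-SVP in the gas phase that comes to 14.2 kcal/mol. Going from electronic energy to free energy (low modes after Grimme, 1 atm) at B3LYP-D3(BJ)/def2-SVP in the gas phase moves the barrier, counted from the reactant at its lowest located minimum, by 0.3 kcal/mol, which counts as about the same. With the standard state changed as well, the step shows a barrier in free energy (low modes after Grimme, 1 M) above the reactant at its lowest located minimum at ωB97M-V/def2-TZVP//B3LYP-D3(BJ)/def2-SVP in the gas phase that comes to 14.2 kcal/mol.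

Now the end of the path. The step shows a -41.3 kcal/mol reaction energy in electronic energy between the minima at the two ends of the path at B3LYP-D3(BJ)/def2-SVP in the gas phase. The step has a -52.8 kcal/mol reaction energy in electronic energy between the minima at the two ends of the path at ωB97M-V/def2-TZVP//B3LYP-D3(BJ)/def2-SVP in the gas phase.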